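A: Start with the groups in `C[C:3](C)(/[CH:8]=[CH:5]/c1ccc(Cl)cc1)[S:7][C:9]#[N:4]>>C[C:3](C)=[CH:8][C@H:5](c1ccc(Cl)cc1)[N:4]=[C:9]=[S:7]`. C3 carries two methyl groups and the sulfur S7, and S7 bears the cyano group made of C9 and N4. C5 carries the para-chlorophenyl ring. C8 stands between C3 and C5, with its double bond drawn to C5.

B: Which bonds change?

A: N4-C5 forms and S7-C3 breaks. C3-C8 rises to a double bond and C8-C5 drops to a single bond. C9-S7 rises to a double bond and N4-C9 drops to a double bond. At the transition state the reacting atoms form a ring of six atoms.

B: So what kind of step is it?

A: The step drawn here, read from left to right, is a [3,3]-sigmatropic rearrangement of an allylic cyanate or thiocyanate to an isocyanate or isothiocyanate.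

B: What height would one expect from the structures alone?

A: The forecaster reasoned that a shift with no intermediate and no pronounced charge should have a barrier in the usual range for its type. It argued that departure from a tertiary carbon with two methyl groups should lower that barrier. It thought that N4 should be a good nucleophilic end. The ring on C5 was thought to stabilise partial positive character at that carbon.

B: And the overall energy?

A: The forecaster reasoned that turning a thiocyanate into an isothiocyanate should be downhill in itself. It expected help from relief at C3 and from the new trisubstituted alkene. It judged that lost conjugation of the alkene with the ring should count against this. It concluded that the step should be clearly exothermic.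

B: Now the calculation. On what footing do we count?

A: The level is ωB97M-V/def2-TZVP//B3LYP-D3(BJ)/def2-SVP in the gas phase, the energies are given in electronic energy and a barrier is counted from the minimum at the reactant end of the path, unless something else is named.

B: How high is the saddle point?

A: The saddle point gives a barrier of 22.8 kcal/mol above the minimum at the reactant end of the path, in electronic energy at ωB97M-V/def2-TZVP//B3LYP-D3(BJ)/def2-SVP in the gas phase. The blind forecast of 22.0 kcal/mol for the barrier in electronic energy above the minimum at the reactant end of the path at ωB97M-V/def2-TZVP//B3LYP-D3(BJ)/def2-SVP in the gas phase came out 0.8 kcal/mol too low, which counts as a hit.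

B: Does that height depend on the method, with the geometries unchanged?

A: With the saddle point and the minima on both sides kept as optimised at B3LYP-D3(BJ)/def2-SVP, the barrier in electronic energy above the minimum at the reactant end of the path in the gas phase comes to 13.7 kcal/mol at B3LYP-D3(BJ)/def2-SVP, 21.9 kcal/mol at M06-2X/6-31G(d), 20.4 kcal/mol at ωB97X-D/6-311+G(d,p), 21.1 kcal/mol at ωB97X-D/def2-SVP and 22.8 kcal/mol at ωB97M-V/def2-TZVP.

B: How far does the first of the others stand from the level that supplied the geometries?

A: With B3LYP-D3(BJ)/def2-SVP as the reference, M06-2X/6-31G(d)//B3LYP-D3(BJ)/def2-SVP gives a barrier, counted from the minimum at the reactant end of the path, that is 8.2 kcal/mol higher, in electronic energy in the gas phase.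

B: And the next?

A: With B3LYP-D3(BJ)/def2-SVP as the reference, ωB97X-D/6-311+G(d,p)//B3LYP-D3(BJ)/def2-SVP gives a barrier, counted from the minimum at the reactant end of the path, that is 6.7 kcal/mol higher, in electronic energy in the gas phase.

B: And the third?

A: With B3LYP-D3(BJ)/def2-SVP as the reference, ωB97X-D/def2-SVP//B3LYP-D3(BJ)/def2-SVP gives a barrier, counted from the minimum at the reactant end of the path, that is 7.4 kcal/mol higher, in electronic energy in the gas phase.

B: Where does the step lead?

A: The step ends with a -1.7 kcal/mol reaction energy between the minima at the two ends of the path, in electronic energy at ωB97M-V/def2-TZVP//B3LYP-D3(BJ)/def2-SVP in the gas phase. The blind forecast of -9.0 kcal/mol for the reaction energy in electronic energy between the minima at the two ends of the path at ωB97M-V/def2-TZVP//B3LYP-D3(BJ)/def2-SVP in the gas phase came out 7.3 kcal/mol too low. Beside it stands a -7.6 kcal/mol reaction energy between the minima at the two ends of the path, in electronic energy at B3LYP-D3(BJ)/def2-SVP in the gas phase.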